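`Fc1c(F)c(F)c([C:8]([CH:5]=[C:6]=[O:1])=[O:3])c(F)c1F.C[C:4]#[C:10]C`

The pentafluorophenyl group sits on C8, the carbonyl carbon that carries O3. Next to C8 stands C5, which bears one hydrogen and links C8 to the ketene carbon C6, and C6 carries O1. In the other molecule, each alkyne carbon, C4 and C10, bears a methyl group. The reaction as drawn is `Fc1c(F)c(F)c([C:8]([CH:5]=[C:6]=[O:1])=[O:3])c(F)c1F.C[C:4]#[C:10]C>>C[c:4]1[o:3][c:8](-c2c(F)c(F)c(F)c(F)c2F)[cH:5][c:6](=[O:1])[c:10]1C`. The step drawn here, read from left to right, is a [4+2] cycloaddition of an alpha-oxoketene with an alkyne to a 4H-pyran-4-one.

Which bonds must change? Two bonds form, O3-C4 and C6-C10, and a six-membered ring closes through O3, C8, C5, C6, C10 and C4. In that ring C8-C5 rises to a double bond, C4-C10 drops from a triple to a double bond, O3-C8 drops to a single bond and C5-C6 drops to a single bond.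

Where does the geometry come from? The saddle point and the minima on both sides were optimised at B3LYP-D3(BJ)/def2-SVP in gas phase, and every other level here is a single point on those geometries.

How high is the barrier at the geometry's own level? Energies are given in electronic energy at B3LYP-D3(BJ)/def2-SVP in the gas phase, unless something else is named, and a barrier is counted from the separated molecules. The calculation finds an 11.8 kcal/mol barrier in electronic energy above the separated molecules at B3LYP-D3(BJ)/def2-SVP in the gas phase.

What do the other levels give for this saddle point? The first single point yields an 18.6 kcal/mol barrier in electronic energy above the separated molecules at B3LYP/def2-SVP//B3LYP-D3(BJ)/def2-SVP in the gas phase. The next level brings a 12.9 kcal/mol barrier in electronic energy above the separated molecules at PBE0-D3(BJ)/def2-TZVP//B3LYP-D3(BJ)/def2-SVP in the gas phase. Then comes a 16.8 kcal/mol barrier in electronic energy above the separated molecules at M06-2X/6-31G(d)//B3LYP-D3(BJ)/def2-SVP in the gas phase. One of the remaining two levels gives a 16.3 kcal/mol barrier in electronic energy above the separated molecules at ωB97X-D/def2-SVP//B3LYP-D3(BJ)/def2-SVP in the gas phase. The other gives a 17.3 kcal/mol barrier in electronic energy above the separated molecules at ωB97X-D/6-311+G(d,p)//B3LYP-D3(BJ)/def2-SVP in the gas phase.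

What energy separates the two sides of the reaction? The calculation puts the step at a reaction energy of -61.8 kcal/mol in electronic energy between the separate, relaxed molecules of the two sides at B3LYP-D3(BJ)/def2-SVP in the gas phase. The first single point yields a reaction energy of -54.3 kcal/mol in electronic energy between the separate, relaxed molecules of the two sides at B3LYP/def2-SVP//B3LYP-D3(BJ)/def2-SVP in the gas phase. Next stands a reaction energy of -63.1 kcal/mol in electronic energy between the separate, relaxed molecules of the two sides at PBE0-D3(BJ)/def2-TZVP//B3LYP-D3(BJ)/def2-SVP in the gas phase. Then comes a reaction energy of -62.7 kcal/mol in electronic energy between the separate, relaxed molecules of the two sides at M06-2X/6-31G(d)//B3LYP-D3(BJ)/def2-SVP in the gas phase. One of the remaining two levels gives a reaction energy of -63.5 kcal/mol in electronic energy between the separate, relaxed molecules of the two sides at ωB97X-D/def2-SVP//B3LYP-D3(BJ)/def2-SVP in the gas phase. The other gives a reaction energy of -56.9 kcal/mol in electronic energy between the separate, relaxed molecules of the two sides at ωB97X-D/6-311+G(d,p)//B3LYP-D3(BJ)/def2-SVP in the gas phase.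

How far does each barrier stand from the one at the geometry's own level? The dispersion term comes up for itself: at B3LYP-D3(BJ)/def2-SVP, in electronic energy, the D3(BJ) dispersion term lowers the barrier, counted from the separated molecules, by 6.8 kcal/mol. Turning to the single points, going from B3LYP-D3(BJ)/def2-SVP to PBE0-D3(BJ)/def2-TZVP//B3LYP-D3(BJ)/def2-SVP, in electronic energy in the gas phase, raises the barrier, counted from the separated molecules, by 1.1 kcal/mol. Next, going from B3LYP-D3(BJ)/def2-SVP to M06-2X/6-31G(d)//B3LYP-D3(BJ)/def2-SVP, in electronic energy in the gas phase, raises the barrier, counted from the separated molecules, by 5.0 kcal/mol. Then, going from B3LYP-D3(BJ)/def2-SVP to ωB97X-D/def2-SVP//B3LYP-D3(BJ)/def2-SVP, in electronic energy in the gas phase, raises the barrier, counted from the separated molecules, by 4.5 kcal/mol. Finally, going from B3LYP-D3(BJ)/def2-SVP to ωB97X-D/6-311+G(d,p)//B3LYP-D3(BJ)/def2-SVP, in electronic energy in the gas phase, raises the barrier, counted from the separated molecules, by 5.5 kcal/mol.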